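Which bonds change when this ring gives up carbon dioxide, and what margin do I keep on a further step of the same class?

Begin at the reacting atoms of the reaction as drawn, `CO[C:3]1=[C:8](c2ccncc2)[CH2:1][C:6](=O)[O:7][CH2:4]1>>CO[C:3]([C:8](c1ccncc1)=[CH2:1])=[CH2:4].O=[C:6]=[O:7]`, where a methoxy group sits on C3 and a pyridine ring, bonded through the carbon opposite its nitrogen, sits on C8.

The step drawn here, read from left to right, is a retro-hetero-Diels-Alder loss of carbon dioxide from a 3,6-dihydro-2-pyranone to a diene.

The ring of the reactant `CO[C:3]1=[C:8](c2ccncc2)[CH2:1][C:6](=O)[O:7][CH2:4]1` has six members, five carbons and one oxygen. Its one double bond joins C3 and C8. C6 is a carbonyl carbon: it carries a doubly bonded oxygen and is joined to the ring oxygen O7. C1 and C4 are methylene carbons; C1 stands between C8 and C6, and C4 stands between O7 and C3.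

The right side holds two molecules. One is the open-chain diene `[CH2:4]=[C:3](OC)[C:8](=[CH2:1])c1ccncc1`, a chain of four carbons, C4, C3, C8 and C1, with a methylene end at C4 and another at C1. The other is carbon dioxide, `O=[C:6]=[O:7]`, made of C6, O7 and the carbonyl oxygen.

Two bonds of the ring are gone on the product side: C1-C6 breaks, and C4-O7 breaks. No single bond joins atoms that stood apart in the reactant. C1-C8 rises to a double bond. C3-C4 rises to a double bond. C8-C3 drops to a single bond. O7-C6 rises to a double bond.

A reaction energy is the difference between the separate, relaxed molecules of the two sides; electronic energies in the gas phase are used throughout; both levels are run on one set of geometries, from B3LYP-D3(BJ)/def2-SVP.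

The reaction energy of this step is -5.0 kcal/mol at B3LYP/def2-SVP, -0.9 kcal/mol at B3LYP-D3(BJ)/def2-SVP; that is a shift of +4.1 kcal/mol.

Over 492 counted steps of this class, the shift has its median at +4.3 kcal/mol; +3.6 kcal/mol to +5.9 kcal/mol holds eight of ten; this step, one of those counted, lies inside that span.

With a further step of this class in hand, its reaction energy at B3LYP/def2-SVP plus 4.3 kcal/mol stands for the one at B3LYP-D3(BJ)/def2-SVP, allowing 1.6 kcal/mol, that span's farthest reach from its median; it is the shift's spread that the margin measures: how near either level comes to the true value is another matter.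

For this step the rule yields -5.0 kcal/mol plus 4.3 kcal/mol, that is -0.7 kcal/mol, where B3LYP-D3(BJ)/def2-SVP gives -0.9 kcal/mol; the difference, 0.2 kcal/mol, is inside the margin.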